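`C[Si](C)(C)C[C:7]#[N+:1][CH2-:9].C[N:6]=[CH2:4]`

We have two bonds to make, C7-C4 and C9-N6, in the step `C[Si](C)(C)C[C:7]#[N+:1][CH2-:9].C[N:6]=[CH2:4]>>C[Si](C)(C)C[C:7]1=[N:1][CH2:9][N:6](C)[CH2:4]1`. Nothing has to break outright: C4-N6 drops to a single bond, and C7-N1 drops from a triple to a double bond. Let us read the two molecules on the left slowly. In `[CH2-:9][N+:1]#[C:7]C[Si](C)(C)C`, C7 carries the trimethylsilylmethyl group and is joined to N1, which bears the formal positive charge. N1 is joined in turn to C9, a methylene end with the formal negative charge. In `[CH2:4]=[N:6]C`, C4 is a methylene end double-bonded to N6, and N6 carries a methyl group. So each end of the ylide has a partner atom in the imine: C7 meets C4, and C9 meets N6.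

On the right stands `C[N:6]1[CH2:9][N:1]=[C:7](C[Si](C)(C)C)[CH2:4]1`, which holds a five-membered ring. Going round that ring from C7 we pass N1, C9, N6 and C4, and C4 is joined back to C7. N6 keeps its methyl group, C7 keeps the trimethylsilylmethyl group, and C9 and C4 are now the two methylene carbons flanking N6. The formal charges on N1 and C9 are gone from the drawing.

The step drawn here, read from left to right, is a 1,3-dipolar cycloaddition of a nitrile ylide to an imine.

For the energies, here the level is B3LYP-D3(BJ)/def2-SVP in the gas phase, energies are told in electronic energy and a barrier is measured from the complex of the two partners, save where something else is named. For the bonds, by bond order is meant the Wiberg bond order in the IAO basis, by charge the IAO charge.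

Now we walk along the path from the reactant end. Where does the transition state lie? The transition state comes at 46% of the stretch of the path in which the bonds change. The place to look is the pair of atoms C7 and C4, and the pair C9 and N6. 46% into the stretch of the path in which the bonds change, the electronic energy at B3LYP-D3(BJ)/def2-SVP in the gas phase stands at 9.5 kcal/mol above the complex of the two partners; C7-C4 is 2.27 Å long (bond order 0.30), C9-N6 is 2.44 Å long (0.21).

How high is the barrier? The calculation finds a 9.5 kcal/mol barrier at B3LYP-D3(BJ)/def2-SVP in the gas phase, in electronic energy, above the complex of the two partners. Beside it stands a 9.9 kcal/mol barrier at ωB97M-V/def2-TZVP//B3LYP-D3(BJ)/def2-SVP in the gas phase, in electronic energy, above the complex of the two partners.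

How far have the two forming bonds come at the transition state? At the transition state the two forming bonds stand, on average, at 26% of their change in bond order; under 40% counts as early and over 60% as late, so it is early; the per cent of the stretch measures something else, the place on the way.

We look again at C7-C4 and C9-N6. 98% into the stretch of the path in which the bonds change, the electronic energy at B3LYP-D3(BJ)/def2-SVP in the gas phase stands at 42.9 kcal/mol below the complex of the two partners; C7-C4 is 1.64 Å long (bond order 0.94), C9-N6 is 1.64 Å long (0.91). At 98% of that stretch the path is not yet at its end: the energy there lies 13.1 kcal/mol above the minimum at the product end of the path. For the whole step we have a -56.0 kcal/mol reaction energy at B3LYP-D3(BJ)/def2-SVP in the gas phase, in electronic energy, between the minima at the two ends of the path. For steps of this kind the more reliable ωB97M-V/def2-TZVP puts the reaction energy about 7 kcal/mol lower than B3LYP-D3(BJ)/def2-SVP does, which would make it about -63 kcal/mol for this step.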